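`C[C:8]([CH:4]=[CH2:6])=[CH2:1].CO/[CH:2]=[CH:3]/C#N>>CO[C@@H:2]1[CH2:1][C:8](C)=[CH:4][CH2:6][C@H:3]1C#N`

`FC(F)(F)[C:8]([CH:4]=[CH2:6])=[CH2:1].CO/[CH:2]=[CH:3]/C#N>>CO[C@@H:2]1[CH2:1][C:8](C(F)(F)F)=[CH:4][CH2:6][C@H:3]1C#N`

Read from left to right, both reactions drawn here are of one class: each is a Diels-Alder reaction.

The one change: C8 carries a methyl group in the methyl member and a trifluoromethyl group in the trifluoromethyl member, and every other atom of the drawing is shared. In both members the diene is the four-carbon chain C1, C8, C4, C6, with double bonds at C8-C1 and C6-C4; in the methyl member this molecule is isoprene. The partner is the same molecule in both, an alkene with a double bond at C3-C2, where C2 carries a methoxy group and C3 a cyano group.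

Two bonds form, C6-C3 and C1-C2, and no bond breaks. C8-C1, C6-C4 and C3-C2 each drop to a single bond, and C4-C8 rises to a double bond. The changed group sits on C8, an inner carbon of the diene that forms neither new bond, directly next to C1, which forms C1-C2.

Each product is a ring of six carbons, running C1, C2, C3, C6, C4, C8, with C4-C8 as its one double bond. The methoxy group stands on C2, the cyano group on C3, and C8 keeps the methyl or trifluoromethyl group.

For either member a barrier is the height above the separated molecules; both media are asked on one set of geometries, optimised in the gas phase; which barrier is the lower is said only for gaps over 1.0 kcal/mol; the barriers are told in electronic energy, all of them at B3LYP-D3(BJ)/def2-SVP.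

In the gas phase, the methyl member has a barrier of 20.0 kcal/mol and the trifluoromethyl member one of 14.8 kcal/mol; the trifluoromethyl member's is the lower by 5.2 kcal/mol.

In a conductor-like polarizable continuum model of toluene one finds a barrier of 20.7 kcal/mol for the methyl member and of 15.6 kcal/mol for the trifluoromethyl member; the trifluoromethyl member's is the lower by 5.1 kcal/mol.

Between the gas phase and the conductor-like model of toluene the two barriers move by +0.7 kcal/mol (the methyl member) and +0.8 kcal/mol (the trifluoromethyl member); with its sign, as the trifluoromethyl member's barrier less the methyl member's, the gap reads -5.2 kcal/mol and then -5.1 kcal/mol: a move of 0.1 kcal/mol.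

With 3,493 pairs of 3,736 reactions of this class counted, the same change of medium moves a barrier by 0.4 kcal/mol in the median and a pair's gap by 0.2 kcal/mol, sizes without sign; eight of ten gaps move by 0.5 kcal/mol or less; counted over the 2,041 pairs whose gap is called in the gas phase: the same order in the conductor-like model of toluene in 1,891, the other order in none, too close to call in 150; this pair is among those counted.

With a further pair of the class in view, the estimate of the gap in the conductor-like model of toluene is the gap in the gas phase, to within 0.5 kcal/mol in eight cases of ten; a barrier by itself moves by 0.4 kcal/mol in the median, at least twice as far as a gap (0.2 kcal/mol); none of these numbers says how accurate the continuum model is.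

With 0.1 kcal/mol, the move of this pair's gap lies within the 0.5 kcal/mol that eight of ten keep; the trifluoromethyl member has the lower barrier in the gas phase and in the conductor-like model of toluene alike: the order holds.

How often such an estimate holds was counted on some computed cases of the class; for further cases it may hold less often.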